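Start with what sits on the reacting atoms, as drawn in this reaction: `[Cl:5][C:3][Cl:4].FC(F)(F)[C:6]#[C:9]C1OCCO1>>FC(F)(F)[C:6]1=[C:9](C2OCCO2)[C@@:3]1([Cl:5])[Cl:4]`. The step drawn here, read from left to right, is an addition of a singlet carbene to an alkyne (a cyclopropene forms). What do you have on the left? One molecule is the carbene, a single carbon, C3, that carries two chlorine atoms, Cl4 and Cl5. The other molecule is the alkyne, with C6 and C9 as its two alkyne carbons. C6 bears a trifluoromethyl group. C9 bears a dioxolane, a saturated ring of five atoms, two of them oxygens and three of them carbons; the link from C9 runs to the ring carbon that stands between the two oxygens. And on the right? You have one molecule, with a ring of three carbons: C3, C6 and C9. Which bonds are new? Two of them, C3-C6 and C3-C9, each from the carbene carbon to an alkyne carbon. Which are gone? The drawing removes no bond outright: C6-C9 is triple on the left and double on the right, where it forms one side of the new ring. Now count the bonds at C3: two on the left, four on the right. Electronic energies in the gas phase are used throughout; both levels are run on one set of geometries, from B3LYP-D3(BJ)/def2-SVP; a reaction energy is the difference between the separate, relaxed molecules of the two sides. At B3LYP/def2-SVP this step's reaction energy is -65.9 kcal/mol; at B3LYP-D3(BJ)/def2-SVP it is -73.1 kcal/mol; the shift is -7.2 kcal/mol. In this class, with 239 steps counted, the shift has a median of -4.7 kcal/mol, eight of ten from -7.8 kcal/mol to -3.3 kcal/mol; this step, one of those counted, lies inside that span. For a further step of this class, the reaction energy at B3LYP-D3(BJ)/def2-SVP is estimated as the one at B3LYP/def2-SVP less 4.7 kcal/mol, with a margin of 3.1 kcal/mol (how far the span above reaches from its median); it is the shift's spread that the margin measures: how near either level comes to the true value is another matter. On this step: -65.9 kcal/mol less 4.7 kcal/mol gives -70.6 kcal/mol; the calculation at B3LYP-D3(BJ)/def2-SVP has -73.1 kcal/mol; 2.5 kcal/mol apart, inside the margin.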